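The forecaster could see the drawn structures, the bonds that change, the level, the medium and what was asked, and it could see no number of the calculation. This discussion starts from the same place, with the atoms alone.

The step as drawn is `CC(C)C[C:6]1=[C:1](C)[CH2:4]S[CH2:8]1>>CC(C)C[c:6]1[c:1](C)[cH:4]s[cH:8]1.[H][H]`. As drawn, from left to right, this step is a loss of dihydrogen from a five-membered ring (a 1,4-elimination across the ring). In the reactant, the double bond joins C6 and C1. C1 bears a methyl group and C6 bears an isobutyl group. C4 is bonded to C1 and to sulfur, C8 is bonded to C6 and to sulfur, and each of these two carbons carries two hydrogens. In the product the ring is drawn as a thiophene that keeps both groups, and a hydrogen molecule stands beside it. Three drawn bonds are at stake: H8-C8 breaks, C4-H4 breaks and H8-H4 forms. One hydrogen thus leaves each of the two carbons next to sulfur, and the pair leaves as one molecule.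

From these structures the forecaster reasoned that electrons would move in a cycle over C4, C1, C6, C8 and the two hydrogens. The forecaster assumed that the sulfur would stay outside that cycle. It pictured a pericyclic transition state and no diradical one. The forecaster reasoned that breaking two carbon-hydrogen bonds in one motion would be costly. It thought that forcing both hydrogens toward each other across the ring would add to that cost. The forecaster judged the methyl and isobutyl groups to be electronically mild and expected them to alter this account only slightly. The forecaster inferred its figure for the barrier from these costs. It expected both carbon-hydrogen bonds to be clearly stretched at the transition state. It expected the new bond between the two hydrogens to be still stretched at the transition state compared with free dihydrogen. The forecaster judged that breaking and forming would be balanced at the transition state. It concluded that the saddle point would be central.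

Now the energies. Here the level is ωB97M-V/def2-TZVP//B3LYP-D3(BJ)/def2-SVP in the gas phase, energies are told in free energy (harmonic, 1 M) and a barrier is measured from the minimum at the reactant end of the path, save where something else is named. For the climb to the saddle point, the calculation gives a 58.3 kcal/mol barrier in free energy (harmonic, 1 M) above the minimum at the reactant end of the path at ωB97M-V/def2-TZVP//B3LYP-D3(BJ)/def2-SVP in the gas phase. The blind forecast of 44.0 kcal/mol for the barrier in free energy (harmonic, 1 M) above the minimum at the reactant end of the path at ωB97M-V/def2-TZVP//B3LYP-D3(BJ)/def2-SVP in the gas phase came out 14.3 kcal/mol too low. The same path carries a 5.4 kcal/mol reaction energy in free energy (harmonic, 1 M) between the minima at the two ends of the path at ωB97M-V/def2-TZVP//B3LYP-D3(BJ)/def2-SVP in the gas phase.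

The geometry of the saddle point comes next. The optimised structure has a single imaginary frequency of 1519i cm-1. Of the two breaking bonds, the computed path has C4-H4 at 1.11 Å at the reactant end of the path and C4-H4 at 1.54 Å at the transition state. The forecast of 1.45 Å for C4-H4 came out 0.09 Å too short, which counts as a hit. The second breaking bond has H8-C8 at 1.11 Å at the reactant end of the path and H8-C8 at 1.54 Å at the transition state. In the product molecule the new bond has H8-H4 at 0.76 Å at the product end of the path, and the saddle point has H8-H4 at 1.03 Å at the transition state. The forecast of 0.98 Å for H8-H4 came out 0.05 Å too short, which counts as a hit.

How is the motion at the saddle point shared out among these bonds? Of the stretching of the three forming and breaking bonds in the imaginary mode, H8-H4 makes up 49%. Of the stretching of the three forming and breaking bonds in the imaginary mode, H8-C8 makes up 25%, and of the stretching of the three forming and breaking bonds in the imaginary mode, C4-H4 makes up 26%.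

Bond orders and charges are the next question. Bond orders are Wiberg bond orders in the IAO basis and charges are IAO charges, at B3LYP-D3(BJ)/def2-SVP. For the three drawn bonds, the saddle point shows H8-H4 with a bond order of 0.45 at the transition state, H8-C8 with a bond order of 0.45 and C4-H4 with a bond order of 0.45. Within the ring it shows C8-C6 with a bond order of 1.26, C1-C4 with a bond order of 1.26 and C6-C1 with a bond order of 1.54. On one departing hydrogen the charges are 0.13 e on H8 at the reactant end of the path and 0.00 e on H8 at the transition state. Its partner has 0.13 e on H4 at the reactant end of the path and 0.00 e on H4 at the transition state. On the carbon side the path has -0.31 e on C8 at the reactant end of the path and -0.27 e on C8 at the transition state. The other carbon has -0.31 e on C4 at the reactant end of the path and -0.28 e on C4 at the transition state.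

What remains is how far each bond has come at the saddle point. H8-H4 has made 45% of its change in bond order, while H8-C8 has made 52% of its change in bond order. C4-H4 has made 52% of its change in bond order. On average the three forming and breaking bonds stand at 50% of their change in bond order. At the transition state, H8-C8 and C4-H4 are about equally far along. The step has a synchronicity of 0.95 at the transition state. Along the path the bonds change in one stage. Along the path H8-C8 and C4-H4 change together, and along the path H8-C8 and H8-H4 change together. On the position of the saddle point along the path, the blind forecast that the transition state would be central holds: the saddle point is central.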